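How far along its path does the saddle point of this step lie, and where does that place it among the steps of its class? Begin at the reactant end of the path, before any bond has started to change. The step as drawn is `Fc1ccccc1[C@@H:5]([CH3:7])[O:9][CH:1]=[O:3]>>Fc1ccccc1[CH:5]=[CH2:7].[O:9]=[CH:1][OH:3]`. The step drawn here, read from left to right, is an ester pyrolysis (syn elimination of an acid from a carboxylic or carbonic ester).

The reactant, `[CH3:7][C@@H:5]([O:9][CH:1]=[O:3])c1ccccc1F`, is a formate ester. O9 links the formyl carbon C1 to C5, and C1 carries one hydrogen and a double bond to O3. C5 is a stereocentre: it bears one hydrogen, the oxygen O9, the methyl carbon C7 and an aromatic ring. That ring has six carbons, and a fluorine sits on the ring carbon adjacent to the one bonded to C5. No other group stands on the ring. C7 carries three hydrogens, and one of them is H7.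

The products are two molecules: `C=Cc1ccccc1F`, a styrene with the same fluorine on its ring, and `O=CO`, formic acid.

Now the account of the step, read from the labels. H7 moves from carbon to oxygen: H7-C7 breaks, and H7-O3 is the new bond that forms. C5-O9 breaks as well, and this separates the formate part from the carbon skeleton. C7-C5 rises to a double bond, which gives the vinyl group of the styrene, with C7 as its methylene end. O9-C1 rises to a double bond, and C1-O3 drops to a single bond. The two oxygens thus trade roles: O9 starts as the ester oxygen and ends as the carbonyl oxygen of the acid, while O3 starts as the carbonyl oxygen and ends as the hydroxyl oxygen that holds the former H7. So two bonds break, one bond forms, and three change their order. The hydrogen on C1 and the hydrogen on C5 stay where they are, and the aromatic ring and its fluorine appear in none of these changes. At the saddle point the reacting atoms H7, O3, C1, O9, C5 and C7 form a ring of six atoms.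

At B3LYP-D3(BJ)/def2-SVP in the gas phase: electronic energies, counted from the minimum at the reactant end of the path; a bond's progress is the share made of its change in Wiberg bond order between the path's two ends. The barrier comes to 41.1 kcal/mol, the reaction energy to +9.9 kcal/mol. The saddle point in numbers: H7-O3 1.40 Å (bond order 0.30), H7-C7 1.26 Å (bond order 0.54) and C5-O9 2.19 Å (bond order 0.25). At the saddle point the three forming and breaking bonds have come 51% of their way on the mean; its class, 208 steps computed alike, has a median of 53%, with eight of ten from 50% to 55%: this step lies at the lower edge of that span, within a point of its end. Cut in two at their median reaction energy, +8.8 kcal/mol, these steps stand so: the less uphill half has its saddle points at a median of 52%, the other half at 53%: within a point of each other: in this class the two halves do not part; this step is of the more uphill half. Three classes computed alike, in the order of their median reaction energies, each with that median and with the median of how far the bonds have come at its saddle points: a 1,3-dipolar cycloaddition of a nitrile imine to a carbonyl group, 54 steps: -42.9 kcal/mol, 26%; a hetero-Diels-Alder reaction of a heterodiene with an alkene, 153 steps: -28.7 kcal/mol, 36%; this step's class, 208 steps: +8.8 kcal/mol, 53%. Within 3 points of the median of this step's class: there lie eight of ten or more of its steps, and so much a next step of the class has to allow for.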